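Five atoms make up the ring in which the bonds change at the saddle point, and a careful reader wants them named from the structures. The step as drawn is `Clc1ccc([N:7]=[N+:8]=[N-:9])cc1.CO[C:2](C)=[CH2:4]>>CO[C@:2]1(C)[N:9]=[N:8][N:7](c2ccc(Cl)cc2)[CH2:4]1`. The ring holds N7, N8 and N9, a chain of three nitrogens with the aryl ring on N7, and C2 and C4, the two carbons of the alkene. C2 carries a methoxy group and a methyl group, and C4 is a methylene end. Reading across the arrow, N7-C4 and N9-C2 are the new bonds. C4-C2 drops to a single bond, and N7-N8 drops to a single bond. As drawn, from left to right, this step is a 1,3-dipolar cycloaddition of an azide to an alkene.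

What has to be known before any number earns trust? To start with, where the structures come from. The saddle point and the minima on both sides were optimised at B3LYP-D3(BJ)/def2-SVP, and every other level here is a single point on those structures. The next questions are plain ones. How high is the barrier at the geometry's own level, and what energy separates the two sides of the arrow? Unless the sentence names something else, read every energy as electronic energy at B3LYP-D3(BJ)/def2-SVP in the gas phase and every barrier as measured from the separated molecules. The saddle point carries a 19.9 kcal/mol barrier in electronic energy above the separated molecules at B3LYP-D3(BJ)/def2-SVP in the gas phase. For the whole step the calculation finds a reaction energy that comes to -25.5 kcal/mol in electronic energy between the separate, relaxed molecules of the two sides at B3LYP-D3(BJ)/def2-SVP in the gas phase.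

A sceptic stops at no single level, since each number belongs to the level that produced it. Does a second level give the same barrier on the same structures? The single point at M06-2X/6-31G(d) brings a 23.8 kcal/mol barrier in electronic energy above the separated molecules at M06-2X/6-31G(d)//B3LYP-D3(BJ)/def2-SVP in the gas phase. For the two sides of the arrow it brings a reaction energy that comes to -33.0 kcal/mol in electronic energy between the separate, relaxed molecules of the two sides at M06-2X/6-31G(d)//B3LYP-D3(BJ)/def2-SVP in the gas phase. How large is the shift, counted against the geometry's own level? Going from B3LYP-D3(BJ)/def2-SVP to M06-2X/6-31G(d)//B3LYP-D3(BJ)/def2-SVP, in electronic energy in the gas phase, raises the barrier, counted from the separated molecules, by 3.9 kcal/mol.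

The same questions go to the next level, PBE0-D3(BJ)/def2-TZVP. Here the saddle point carries a 23.4 kcal/mol barrier in electronic energy above the separated molecules at PBE0-D3(BJ)/def2-TZVP//B3LYP-D3(BJ)/def2-SVP in the gas phase. Across the step this single point yields a reaction energy that comes to -27.9 kcal/mol in electronic energy between the separate, relaxed molecules of the two sides at PBE0-D3(BJ)/def2-TZVP//B3LYP-D3(BJ)/def2-SVP in the gas phase. And the shift? Going from B3LYP-D3(BJ)/def2-SVP to PBE0-D3(BJ)/def2-TZVP//B3LYP-D3(BJ)/def2-SVP, in electronic energy in the gas phase, raises the barrier, counted from the separated molecules, by 3.5 kcal/mol.

One level remains to be asked, ωB97X-D/def2-TZVP. What barrier does it assign to this saddle point? The answer is a 28.7 kcal/mol barrier in electronic energy above the separated molecules at ωB97X-D/def2-TZVP//B3LYP-D3(BJ)/def2-SVP in the gas phase. What does it assign to the step as a whole? Its figure is a reaction energy that comes to -25.6 kcal/mol in electronic energy between the separate, relaxed molecules of the two sides at ωB97X-D/def2-TZVP//B3LYP-D3(BJ)/def2-SVP in the gas phase. How large is the last shift? Going from B3LYP-D3(BJ)/def2-SVP to ωB97X-D/def2-TZVP//B3LYP-D3(BJ)/def2-SVP, in electronic energy in the gas phase, raises the barrier, counted from the separated molecules, by 8.8 kcal/mol.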